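Student: How can one saddle point have several barriers, and which number is meant by "the barrier" of this step?

Tutor: Let us start from the drawing, `c1cc([N+:7]([BH3-:6])=[CH2:5])co1>>c1cc([N:7]([BH2:6])[CH3:5])co1`. On the left, N7 bears a furan ring and a formal positive charge, is double-bonded to the methylene end C5, and holds B6. B6 bears a formal negative charge and three hydrogens, one of them H6.

As drawn, from left to right, this step is a hydride shift from boron to carbon in the Lewis adduct of a borane and an imine. The step starts from the Lewis adduct of the borane and the imine, and the B-N bond stays; the saddle point and the path are computed here for that adduct alone, in the gas phase.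

Reading the two sides against each other, H6-C5 forms, B6-H6 breaks, and C5-N7 drops to a single bond. Now your question splits in two. Which kind of energy is being quoted? From which point on the energy surface is the count taken? Each quoted barrier has to name both, so we fix a convention and then move away from it one choice at a time.

Here is the convention: unless something else is named, barriers are counted from the reactant at its lowest located minimum and given in electronic energy, in the gas phase, at ωB97M-V/def2-TZVP//B3LYP-D3(BJ)/def2-SVP. The step faces a barrier of 27.9 kcal/mol above the reactant at its lowest located minimum, in electronic energy at ωB97M-V/def2-TZVP//B3LYP-D3(BJ)/def2-SVP in the gas phase.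

The vibrations enter next, and the step then shows a barrier of 26.3 kcal/mol above the reactant at its lowest located minimum, in electronic energy with zero-point energy at ωB97M-V/def2-TZVP//B3LYP-D3(BJ)/def2-SVP in the gas phase. Thermal terms bring us to a barrier of 26.2 kcal/mol above the reactant at its lowest located minimum, in enthalpy at ωB97M-V/def2-TZVP//B3LYP-D3(BJ)/def2-SVP in the gas phase. After that comes a barrier of 26.6 kcal/mol above the reactant at its lowest located minimum, in free energy (harmonic, 1 atm) at ωB97M-V/def2-TZVP//B3LYP-D3(BJ)/def2-SVP in the gas phase. Seen as a shift, going from electronic energy to free energy (harmonic, 1 atm) at B3LYP-D3(BJ)/def2-SVP in the gas phase lowers the barrier, counted from the reactant at its lowest located minimum, by 1.3 kcal/mol.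

Soft vibrations can be handled in another way. The treatment of low modes after Grimme gives each vibration an entropy between that of a harmonic oscillator and that of a free rotor, closer to the rotor the softer the vibration, and leaves zero-point energy and enthalpy harmonic. With that treatment the step shows a barrier of 26.4 kcal/mol above the reactant at its lowest located minimum, in free energy (low modes after Grimme, 1 atm) at ωB97M-V/def2-TZVP//B3LYP-D3(BJ)/def2-SVP in the gas phase.

The standard state is the last choice of this kind. The harmonic treatment then gives a barrier of 26.6 kcal/mol above the reactant at its lowest located minimum, in free energy (harmonic, 1 M) at ωB97M-V/def2-TZVP//B3LYP-D3(BJ)/def2-SVP in the gas phase. The treatment of low modes gives a barrier of 26.4 kcal/mol above the reactant at its lowest located minimum, in free energy (low modes after Grimme, 1 M) at ωB97M-V/def2-TZVP//B3LYP-D3(BJ)/def2-SVP in the gas phase.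

What about the starting point? All of the barriers so far count from the reactant at its lowest located minimum. The minimum at the reactant end of the path is a starting point of its own, and from there the step shows a barrier of 26.5 kcal/mol above the minimum at the reactant end of the path, in electronic energy at ωB97M-V/def2-TZVP//B3LYP-D3(BJ)/def2-SVP in the gas phase.

And where does the step lead? The path ends with a -33.9 kcal/mol reaction energy between the minima at the two ends of the path, in electronic energy at B3LYP-D3(BJ)/def2-SVP in the gas phase. The step also has a -34.2 kcal/mol reaction energy between the minima at the two ends of the path, in electronic energy at ωB97M-V/def2-TZVP//B3LYP-D3(BJ)/def2-SVP in the gas phase.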